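Student: If I swap one hydrogen on the alcohol carbon for a methyl group, what does that do to the barrier of this odd addition to acetic acid?

Tutor: Look at the drawings. In the hydrogen member, `C[C:5](O)=[O:3].C[CH2:2][OH:7]>>C[C:5](O)([O:3][CH2:2]C)[OH:7]`, the acid `C[C:5](=[O:3])O` meets the alcohol `C[CH2:2][OH:7]`. In the methyl member the alcohol is `C[CH:2](C)[OH:7]` and the product is `C[CH:2](C)[O:3][C:5](C)(O)[OH:7]`. C2 bears the hydroxyl oxygen O7, one methyl group and two hydrogens in the hydrogen member. In the methyl member one of these hydrogens is replaced by a second methyl group. The acid is the same in both: C5 carries a methyl group, a hydroxyl group and the doubly bonded O3.

Now the bonds. O7-C5 forms, C2-O3 forms, and C2-O7 breaks. C5-O3 drops to a single bond. The four reacting atoms C5, O3, C2 and O7 make a ring of four at the transition state. The varied group sits directly on C2, an atom that takes part in one forming and one breaking bond.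

What would one expect from the structures alone? The forecaster pictured C2 between two oxygens as a carbon that would carry a good deal of positive charge. The forecaster reasoned that a second methyl group would hinder the approach to C2. It reasoned that the same group should also stabilise the cation-like carbon, and that this effect would weigh more in a gas-phase calculation. The forecaster concluded that the methyl member should have the lower barrier, with part of the advantage expected to be eaten up by the hindrance.

Before any energy, the convention: what follows is electronic energy at B3LYP-D3/TZVP in the gas phase wherever nothing else is named, with each barrier counted from the separate reactants, each as the data set optimised it on its own. The energies are the RGD1 data set's own, at B3LYP-D3/TZVP; the set assigned each saddle point to its reaction with a trained classifier and reports no path followed from any of them at a DFT level; bond orders and charges are ours, at B3LYP-D3(BJ)/def2-SVP on the data set's geometries. The calculation gives this for the pair: the barrier in electronic energy at B3LYP-D3/TZVP in the gas phase (above the separate reactants, each as the data set optimised it on its own) of the methyl member lies 1.6 kcal/mol below that of the hydrogen member. On which member it is: the blind forecast that the methyl member would have the lower barrier holds: the barrier in electronic energy at B3LYP-D3/TZVP in the gas phase (above the separate reactants, each as the data set optimised it on its own) for the hydrogen member, 63.0 kcal/mol, is higher than that for the methyl member, 61.4 kcal/mol. On the size of the gap: the blind forecast of 3.0 kcal/mol for the gap by which the methyl member would lie below the other, both barriers taken in electronic energy at B3LYP-D3/TZVP in the gas phase (above the separate reactants, each as the data set optimised it on its own), came out 1.4 kcal/mol too large, which counts as a hit.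

Now set the two saddle points side by side; bond orders are Wiberg bond orders in the IAO basis, at B3LYP-D3(BJ)/def2-SVP on the data set's geometries. The new group stands on C2. The bond to ask about next is C2-O3, and the calculation gives this: the share of its change in bond order that C2-O3 has made at the transition state of the methyl member, 28%, is smaller than that at the transition state of the hydrogen member, 37%. Within the hydrogen member, C2-O7 is further along than C2-O3 at the transition state of the hydrogen member, and at the transition state of the hydrogen member, C2-O3 is less advanced than O7-C5. Within the methyl member, at the transition state of the methyl member, C2-O7 is further along than C2-O3, and at the transition state of the methyl member, O7-C5 is further along than C2-O3. For the remaining measures of progress, the two members are about the same in the mean share of their change in bond order that the three forming and breaking bonds have made, the share of its change in bond order that O7-C5 has made and the share of its change in bond order that C2-O7 has made, all at the transition state. On how evenly the bonds change, the synchronicity at the transition state of the hydrogen member, 0.81, is larger than that at the transition state of the methyl member, 0.75. As to position, the transition state is central in both members. For the two sides of the step, the calculation gives that the reaction energy in electronic energy at B3LYP-D3/TZVP in the gas phase (between the molecules of the two sides, each as the data set optimised it on its own) for the hydrogen member, -1.9 kcal/mol, and that for the methyl member, -1.0 kcal/mol, are about the same.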